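Before anything is claimed, what does the drawing hold? The step is drawn as `C=C/C=C/[c:6]1o[cH:9][cH:5][cH:2]1.CCC[CH:7]=[O:1]>>C=C/C=C/[C@:6]12O[C@H:9]([CH:5]=[CH:2]1)[C@H:7](CCC)[O:1]2`. C6, a carbon of the furan ring next to the ring oxygen, carries the open dienyl chain, while C9, on the other side of that oxygen, carries a hydrogen. C7 is the aldehyde carbon: it bears the propyl group and a hydrogen, and it is double-bonded to O1. Which bonds have to change? Two new bonds form, C9-C7 and C6-O1. C7-O1 drops to a single bond, C9-C5 and C2-C6 each drop to a single bond, and C5-C2 rises to a double bond. At the transition state the reacting atoms form a ring of six atoms, endo with the propyl group as reference. As drawn, from left to right, this step is a hetero-Diels-Alder reaction of a diene with a heterodienophile.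

What should this cost? The forecaster reasoned that the furan ring must surrender its aromatic stabilisation. It reasoned that the strong carbonyl double bond would be repaid only in part by the new carbon-oxygen single bond. The forecaster thought the conjugation between chain and ring would be lost at C6. The forecaster judged the aldehyde unactivated and expected a sluggish climb. The forecaster concluded that the two new single bonds would outweigh these losses, so that the reaction should release energy.

One saddle point can carry several numbers, and the convention has to be stated before any of them: here the level is ωB97M-V/def2-TZVP//B3LYP-D3(BJ)/def2-SVP in the gas phase, energies are told in electronic energy and a barrier is measured from the separated molecules, save where something else is named. How high is the saddle point on that count? The calculation gives a barrier of 26.4 kcal/mol in electronic energy above the separated molecules at ωB97M-V/def2-TZVP//B3LYP-D3(BJ)/def2-SVP in the gas phase. Concerning the climb, the blind forecast of 29.0 kcal/mol for the barrier in electronic energy above the separated molecules at ωB97M-V/def2-TZVP//B3LYP-D3(BJ)/def2-SVP in the gas phase turned out 2.6 kcal/mol too high.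

Counted from where, though? A second starting point lies at the reactant end of the path, and there the calculation finds a barrier of 30.9 kcal/mol in electronic energy above the complex of the two partners at ωB97M-V/def2-TZVP//B3LYP-D3(BJ)/def2-SVP in the gas phase. How far apart do the two zeros lie? Counted from the complex of the two partners the barrier in electronic energy at B3LYP-D3(BJ)/def2-SVP in the gas phase is 4.9 kcal/mol higher than counted from the separated molecules. One caution: in a basis of this size each partner borrows the other's basis functions once the two are close, which lowers the complex and the transition state by a few kcal/mol against the separated molecules (basis-set superposition).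

What does the method alone do to the number? Level after level on the same structures (the saddle point and the minima on both sides, from B3LYP-D3(BJ)/def2-SVP), the barrier in electronic energy above the separated molecules in the gas phase reads 26.0 kcal/mol at B3LYP-D3(BJ)/def2-SVP, 31.9 kcal/mol at B3LYP/6-31G(d), 29.3 kcal/mol at M06-2X/def2-TZVP, 26.7 kcal/mol at ωB97X-D/def2-SVP and 26.4 kcal/mol at ωB97M-V/def2-TZVP. Each change of method can also be set against the level of the geometries. Going from B3LYP-D3(BJ)/def2-SVP to B3LYP/6-31G(d)//B3LYP-D3(BJ)/def2-SVP, in electronic energy in the gas phase, raises the barrier, counted from the separated molecules, by 5.9 kcal/mol. The next comparison concerns a different functional and basis: going from B3LYP-D3(BJ)/def2-SVP to M06-2X/def2-TZVP//B3LYP-D3(BJ)/def2-SVP, in electronic energy in the gas phase, raises the barrier, counted from the separated molecules, by 3.3 kcal/mol. One more stays on the same basis: going from B3LYP-D3(BJ)/def2-SVP to ωB97X-D/def2-SVP//B3LYP-D3(BJ)/def2-SVP, in electronic energy in the gas phase, moves the barrier, counted from the separated molecules, by 0.7 kcal/mol: the two values count as about the same.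

What happens once a continuum surrounds the molecules? At B3LYP-D3(BJ)/def2-SVP, in electronic energy, a conductor-like polarizable continuum model of toluene in place of the gas phase moves the barrier, counted from the separated molecules, by 0.0 kcal/mol: the two values count as about the same, and at B3LYP-D3(BJ)/def2-SVP, in electronic energy, the SMD (solvation model based on density) continuum model of toluene in place of the gas phase moves the barrier, counted from the separated molecules, by 0.5 kcal/mol: the two values count as about the same. A second pair of models completes the check: at B3LYP-D3(BJ)/def2-SVP, in electronic energy, a conductor-like polarizable continuum model of acetonitrile in place of the gas phase moves the barrier, counted from the separated molecules, by 0.1 kcal/mol: the two values count as about the same, and at B3LYP-D3(BJ)/def2-SVP, in electronic energy, the SMD (solvation model based on density) continuum model of acetonitrile in place of the gas phase moves the barrier, counted from the separated molecules, by 0.0 kcal/mol: the two values count as about the same.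

Where does the step lead? The calculation reports a reaction energy that comes to 6.0 kcal/mol in electronic energy between the separate, relaxed molecules of the two sides at ωB97M-V/def2-TZVP//B3LYP-D3(BJ)/def2-SVP in the gas phase. The blind forecast of -6.0 kcal/mol for the reaction energy in electronic energy between the separate, relaxed molecules of the two sides at ωB97M-V/def2-TZVP//B3LYP-D3(BJ)/def2-SVP in the gas phase turned out 12.0 kcal/mol too low. The path shows a reaction energy that comes to 11.6 kcal/mol in electronic energy between the minima at the two ends of the path at ωB97M-V/def2-TZVP//B3LYP-D3(BJ)/def2-SVP in the gas phase. The same path carries a reaction energy that comes to 19.1 kcal/mol in electronic energy between the minima at the two ends of the path at B3LYP-D3(BJ)/def2-SVP in the gas phase.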